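`CC(C)/[CH:9]=[S+:3]/[O-:2].C1CC1[CH:6]=[CH2:7]>>CC(C)[C@H:9]1[S:3][O:2][C@H:6](C2CC2)[CH2:7]1`

`CC(C)/[CH:9]=[S+:3]/[O-:2].Fc1cccc([CH:6]=[CH2:7])c1>>CC(C)[C@H:9]1[S:3][O:2][C@H:6](c2cccc(F)c2)[CH2:7]1`

The two reactions drawn here belong to one class: read from left to right, each is a 1,3-dipolar cycloaddition of a sulfine (a thiocarbonyl oxide) to an alkene.

The single change between the two structures lies on C6 of the alkene. The cyclopropyl member carries a ring of three carbons there, and the 3-fluorophenyl member carries a benzene ring with a fluorine meta to the point of attachment. In both members this group is joined through a ring carbon directly to C6, an atom that gains a bond in the cycloaddition. The rest of each alkene is the same: C6 also bears one hydrogen and is double-bonded to C7, an unsubstituted methylene end. The sulfine partner is identical in the two members. Its carbon, C9, bears an isopropyl group and one hydrogen and is double-bonded to S3, which carries the formal positive charge, while O2, bound to S3, carries the formal negative charge. Two bonds form in each member: C9-C7 forms between the sulfine carbon and the methylene end, and O2-C6 forms between the oxygen and the substituted alkene carbon. C9-S3 drops to a single bond, and C7-C6 drops to a single bond. Each product is a neutral saturated ring of five atoms, running C9, S3, O2, C6, C7, with one sulfur, one oxygen and three carbons. The isopropyl group remains on C9 and the varied group on C6, the two ring carbons flanking C7.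

Two barriers that lie 1.0 kcal/mol or less apart count as too close to call; electronic energy and the gas phase apply to every barrier here; the geometries come from B3LYP-D3(BJ)/def2-SVP for both levels; either member's barrier starts from the separated molecules. Each member's transition state is the exo one; the endo paths are not compared here.

At B3LYP/def2-SVP the barrier is 16.3 kcal/mol for the cyclopropyl member and 15.5 kcal/mol for the 3-fluorophenyl member: the two lie 0.8 kcal/mol apart, too close to call.

For the cyclopropyl member the barrier at B3LYP-D3(BJ)/def2-SVP is 7.7 kcal/mol, for the 3-fluorophenyl member it is 6.1 kcal/mol; the gap is 1.6 kcal/mol, and the lower barrier is the 3-fluorophenyl member's.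

From B3LYP/def2-SVP to B3LYP-D3(BJ)/def2-SVP the cyclopropyl member's barrier moves by -8.6 kcal/mol and the 3-fluorophenyl member's by -9.4 kcal/mol; the gap between the two, counted as the 3-fluorophenyl member's barrier less the cyclopropyl member's, changes from -0.8 kcal/mol to -1.6 kcal/mol, by 0.8 kcal/mol.

With 450 pairs of 356 reactions of this class counted, by size, the median move is 10.1 kcal/mol for a barrier and 0.6 kcal/mol for a gap, and eight gaps of ten move by 1.1 kcal/mol or less; 294 of the pairs have a gap that is called at B3LYP/def2-SVP: at B3LYP-D3(BJ)/def2-SVP the order is kept in 256 of these, turned round in none and too close to call in 38; this pair is one of those counted.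

Should a further pair of this class come up, the gap at B3LYP-D3(BJ)/def2-SVP is usually found within 1.1 kcal/mol of the gap at B3LYP/def2-SVP; the barriers themselves move at least twice as far: 10.1 kcal/mol in the median against 0.6 kcal/mol; what is counted is what the change of level does to a pair's gap, not the error of either level.

For this pair the gap's move is 0.8 kcal/mol: within the 1.1 kcal/mol that covers eight cases of ten; too close to call at B3LYP/def2-SVP, the pair's order is called at B3LYP-D3(BJ)/def2-SVP: the 3-fluorophenyl member has the lower barrier.

How often such an estimate holds was counted on some computed cases of the class; for further cases it may hold less often.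

A basis as small as def2-SVP describes oxidised sulfur poorly. With the geometries unchanged, a better level, ωB97M-V/def2-TZVP, gives barriers of 18.8 kcal/mol for the cyclopropyl member and 17.6 kcal/mol for the 3-fluorophenyl member.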